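The bonds we have to make in `Br[C:1]([CH:4]=[CH2:8])=[CH2:6].C/[N:7]=[CH:5]/c1cccc(Cl)c1>>C[N:7]1[CH2:8][CH:4]=[C:1](Br)[CH2:6][C@H:5]1c1cccc(Cl)c1` are C6-C5 and C8-N7, and no pair of atoms comes apart. Let us walk along the diene. C6-C1 drops to a single bond, C4-C8 drops to a single bond, and C1-C4 rises to a double bond. On the other partner, C5-N7 drops to a single bond. The bromine stays on C1, the methyl group stays on N7 and the chlorophenyl ring stays on C5. In the product as drawn, the new ring runs from N7 through C8, C4, C1, C6 and C5 and back to N7, six atoms in all.

As drawn, from left to right, this step is a hetero-Diels-Alder reaction of a diene with a heterodienophile.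

We take the saddle point and the minima on both sides as optimised at B3LYP-D3(BJ)/def2-SVP in gas phase. At that saddle point the reacting atoms form a ring of six atoms, and its shape is endo. Now we can write our open questions on the board. How high does this saddle point stand above the two separated molecules? How much energy lies between the two sides? And what does each number come to at other levels, on these same structures?

What follows is electronic energy at B3LYP-D3(BJ)/def2-SVP in the gas phase, with each barrier counted from the separated molecules, wherever nothing else is named. The calculation finds a barrier of 15.2 kcal/mol above the separated molecules, in electronic energy at B3LYP-D3(BJ)/def2-SVP in the gas phase. For the two sides of the step, we have a reaction energy of -32.1 kcal/mol between the separate, relaxed molecules of the two sides, in electronic energy at B3LYP-D3(BJ)/def2-SVP in the gas phase.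

Now we leave every structure as it stands. For the saddle point, a single point gives a barrier of 29.5 kcal/mol above the separated molecules, in electronic energy at B3LYP/def2-SVP//B3LYP-D3(BJ)/def2-SVP in the gas phase. Between the two sides we now write a reaction energy of -22.6 kcal/mol between the separate, relaxed molecules of the two sides, in electronic energy at B3LYP/def2-SVP//B3LYP-D3(BJ)/def2-SVP in the gas phase. Set against B3LYP-D3(BJ)/def2-SVP, B3LYP/def2-SVP//B3LYP-D3(BJ)/def2-SVP raises the barrier, counted from the separated molecules, by 14.3 kcal/mol; both barriers are in electronic energy in the gas phase.

One level remains, and here the saddle point comes out with a barrier of 19.7 kcal/mol above the separated molecules, in electronic energy at M06-2X/6-31G(d)//B3LYP-D3(BJ)/def2-SVP in the gas phase. The two sides stand apart by a reaction energy of -37.4 kcal/mol between the separate, relaxed molecules of the two sides, in electronic energy at M06-2X/6-31G(d)//B3LYP-D3(BJ)/def2-SVP in the gas phase. Set against B3LYP-D3(BJ)/def2-SVP, M06-2X/6-31G(d)//B3LYP-D3(BJ)/def2-SVP raises the barrier, counted from the separated molecules, by 4.5 kcal/mol; both barriers are in electronic energy in the gas phase.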